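`C[C@@H:2]1[O:5][CH:9]=[C:1]1C(F)F`

What happens to O5-C2, O5-C9, C1-C2 and C9-C1 in `C[C@@H:2]1[O:5][CH:9]=[C:1]1C(F)F>>C/[CH:2]=[C:1](\C(F)F)[CH:9]=[O:5]`?

The step drawn here, read from left to right, is a four-electron ring opening of a 2H-oxete.

What is the reactant? It is a four-membered ring of O5, C2, C1 and C9, with a double bond between C9 and C1. C2 carries a methyl group and a hydrogen and is a stereocentre as drawn. C1 carries the difluoromethyl group, and C9 carries a hydrogen.

Which bonds change? O5-C2 breaks, and the ring is gone. O5-C9 rises to a double bond, and C1-C2 rises to a double bond. C9-C1 drops to a single bond.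

What stands on the product side? It is an open-chain unsaturated aldehyde, with C9 as its carbonyl carbon and O5 as its carbonyl oxygen. C1 and C2 are the alkene carbons, and the methyl group on C2 stands cis to the difluoromethyl group on C1. C2 is no longer a stereocentre.

One set of geometries, optimised at B3LYP-D3(BJ)/def2-SVP, serves both levels; the energies are electronic, in the gas phase; a reaction energy is the difference between the reactant and the product, each at its lowest located minimum.

From B3LYP-D3(BJ)/def2-SVP to ωB97M-V/def2-TZVP this step's reaction energy goes from -27.3 kcal/mol to -23.3 kcal/mol, a shift of +4.0 kcal/mol.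

For this class (319 counted steps), the same change of level shifts the reaction energy by +4.3 kcal/mol in the median, by +2.6 kcal/mol to +5.8 kcal/mol in eight of ten; this step, one of those counted, lies inside that span.

As to a further step of the class, add 4.3 kcal/mol to the value at B3LYP-D3(BJ)/def2-SVP, and the result estimates its reaction energy at ωB97M-V/def2-TZVP; the margin is 1.7 kcal/mol (how far the span above reaches from its median); what the margin covers is the shift's spread among the counted steps, not the error of either level.

Applied to this step, the rule turns -27.3 kcal/mol into -23.0 kcal/mol (plus 4.3 kcal/mol), against -23.3 kcal/mol at ωB97M-V/def2-TZVP, a gap of 0.3 kcal/mol, inside the margin.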